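`C=[CH:4][O:11][CH2:5][O:6]N>>[O:11]=[CH2:5].C=[CH:4][O:6]N` is the first reaction and `C[C@@H]1O[CH2:12][CH:14]=[CH:8][CH2:3]1>>C[C@@H]1O[CH:12]=[CH:14][CH:8]=[CH:3]1.[H][H]` is the second reaction. Of the expulsion of formaldehyde from an open chain and the departure of a hydrogen molecule from a six-membered ring, which has the higher barrier in electronic energy, which in free energy, and what becomes of the gap between the two on the way from the one kind of energy to the other?

I take nothing on trust, and the drawings are read through atom by atom. Start with the first reaction. Its reactant, `C=[CH:4][O:11][CH2:5][O:6]N`, is one open chain. At one end stands a vinyl group, and the inner carbon of that group is C4. C4 is bonded to the oxygen O11, O11 to the methylene carbon C5, C5 to a further oxygen, O6, and O6 carries an amino group at the far end of the chain. Read along the chain, the sequence is vinyl, oxygen, methylene, oxygen, nitrogen. Counting hydrogens off the drawing gives three on the vinyl group, two on C5 and two on nitrogen: seven bonds to hydrogen.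

What changes is told by the labels. C4-O6 forms. C4-O11 breaks and C5-O6 breaks. C5-O11 rises to a double bond. The reacting atoms C4, O11, C5 and O6 form a ring of four atoms at the transition state. The methylene group and O11 leave as formaldehyde, `[O:11]=[CH2:5]`, with a carbonyl group new to the drawing. What remains is `C=[CH:4][O:6]N`: the vinyl group, now bonded through C4 to O6, which still carries the amino group. The vinyl carbon has exchanged one oxygen for the other, and the unit between the two oxygens has left. Every hydrogen stays on the atom that bore it at the start.

Now the second reaction. Its reactant, `C[C@@H]1O[CH2:12][CH:14]=[CH:8][CH2:3]1`, is a six-membered ring made of one oxygen and five carbons. Going round from the ring oxygen one meets the methylene carbon C12, the two alkene carbons C14 and C8, the methylene carbon C3, and a stereocentre that bears a methyl group and closes the ring back to oxygen. H12 is one of the hydrogens on C12, H3 one of those on C3. The two methylene groups flank the double bond, one on each side. The hydrogens, counted again: three on the methyl group, one on the stereocentre, two on C3, one each on C8 and C14, two on C12, which makes ten bonds to hydrogen.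

C3-H3 breaks and C12-H12 breaks. H3-H12 forms. C3-C8 rises to a double bond, C8-C14 drops to a single bond, and C14-C12 rises to a double bond. The reacting atoms H3, C3, C8, C14, C12 and H12 form a ring of six atoms at the transition state. The products are a hydrogen molecule, `[H][H]`, and `C[C@@H]1O[CH:12]=[CH:14][CH:8]=[CH:3]1`, the same ring with two double bonds joined by one single bond, where one double bond stood at the start; the methyl group and its stereocentre are untouched.

Read off the drawings alone, the likenesses are these. Each reactant holds oxygen and one carbon-carbon double bond; each product pair holds a small molecule and an unsaturated remainder; in each, the changing bonds close a ring, and in each, two bonds break and one forms. The differences are plenty. One reactant is a chain with two oxygens and a nitrogen, the other a ring with one oxygen, a methyl group and a stereocentre. The small molecule is formaldehyde in one case and a hydrogen molecule in the other.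

Set side by side by what the drawings hold, one or more of the bonds that form or break in the second reaction end at a hydrogen atom, in the first reaction none does; both start from one molecule and end as more than one. Each barrier is counted from the minimum at the reactant end of the path; all stand at ωB97M-V/def2-TZVP on geometries from B3LYP-D3(BJ)/def2-SVP in the gas phase. A frequency calculation at B3LYP-D3(BJ)/def2-SVP gives the zero-point and thermal terms; the temperature is 298.15 K. The first reaction's barrier in kcal/mol: electronic energy 71.4; with zero-point energy 68.6; enthalpy 68.4; free energy (harmonic, 1 atm) 69.4; free energy (low modes after Grimme, 1 M) 69.1. The barrier of the second reaction, kind by kind, in kcal/mol: 66.6 (electronic energy), 61.8 (with zero-point energy), 61.5 (enthalpy), 62.1 (free energy, harmonic, 1 atm), 62.1 (free energy, low modes after Grimme, 1 M). From 1 atm to 1 M neither free-energy barrier moves: in each reaction one species becomes one saddle point. The low modes' treatment after Grimme moves the first reaction's barrier by -0.3 and the second's by 0.0 kcal/mol in the last step, apart from the standard state.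

For the formaldehyde expulsion and the hydrogen departure the computed result is that zero-point energy shifts the second reaction's barrier by -4.8 and the first reaction's by -2.8 kcal/mol; 2.0 kcal/mol lies between the two steps, and the lower one is the second reaction's. With the bonds to hydrogen already counted off the drawings, the first reaction has seven modes above 2,500 cm-1 in the reactant and seven at the saddle point; the second has ten and eight; in both the first count equals the number of bonds to hydrogen atoms. In the ring where C3-H3 and C12-H12 break, and in the chain beside it, of the two zero-point steps the modes above 2,500 cm-1 give -0.3 in the first reaction and -8.0 kcal/mol in the second, 7.7 kcal/mol apart, the lower in the second reaction; all other modes together give -2.5 in the first and +3.2 kcal/mol in the second. Looking past one pair to many, as in 78 of 100 pairs of this kind, the reaction with a hydrogen among the atoms whose bonds form or break has the lower zero-point step. The modes above 2,500 cm-1 are the stretches of the bonds to hydrogen; in the second reaction the two bonds to hydrogen that break have no such stretch at the saddle point, and these stretches' zero-point energy comes off the barrier. Placed among its relatives, the first reaction's zero-point step, -2.8 kcal/mol, lies between the first and the last tenth of the 2,894 reactions from one molecule with no hydrogen among the atoms whose bonds form or break, whose changing bonds close a ring of four: median -1.9, first and last tenth -3.3 and -0.8 kcal/mol. The ring that gives up two hydrogens has relatives too: among the 184 reactions from one molecule, where two hydrogens leave carbon as a hydrogen molecule, the zero-point step has a median of -6.3 and its first and last tenth at -7.2 and -5.0 kcal/mol: the second reaction's, -4.8 kcal/mol, lies above the last. In electronic energy the first reaction's barrier is the higher by 4.8 kcal/mol, in free energy (low modes after Grimme, 1 M) by 7.0 kcal/mol: the gap has grown by 2.2 kcal/mol.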